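In `[H]/[C-:3]=[NH+:8]/[C:9](=O)CC(N)O>>[H]/[N:8]=[CH:3]/[C:9](=O)CC(N)O`, the bond to be made is C9-C3 and the bond to be broken is C9-N8. In this step a carbon-carbon bond forms and a carbon-nitrogen bond breaks; the steps of its class, steps that start from one molecule, taken from a public data set and computed anew, all share this pattern of bonds between the same elements. Membership goes by the changing bonds and by which of them share an atom, not by what else the molecule bears; the largest member has 10 non-hydrogen atoms. The reactant is one neutral molecule that carries two formal charges on neighbouring atoms: C3 is negative and N8 is positive. C3 bears one hydrogen and is joined to N8 by a double bond. N8 bears one hydrogen of its own and is joined by a single bond to C9. C9 is a carbonyl carbon: beside its bond to N8 it holds a doubly bound oxygen and a methylene group. That methylene group leads to a terminal carbon bearing an amino group, a hydroxyl group and one hydrogen. The new bond joins two atoms that are both attached to N8 in the reactant, and the bond that breaks is one of the two that link them to N8. At the saddle point C3, N8 and C9 form a ring of three atoms. The product `[H]/[N:8]=[CH:3]/[C:9](=O)CC(N)O` holds the new C9-C3 bond: C3 now bears its hydrogen, N8 and the carbonyl carbon C9, while N8 bears only C3 and its hydrogen, and both formal charges are gone. The two barriers are taken from the minimum at the reactant end of the path; one level serves throughout, B3LYP-D3(BJ)/def2-SVP, for geometries and harmonic frequencies too; free energies are for an ideal gas at 1 atm, 298.15 K; in this class one molecule passes through the saddle point. A Gibbs free energy of activation adds to the electronic barrier the changes in zero-point energy, thermal enthalpy and, times minus the temperature, entropy. The electronic barrier of this step, 27.5 kcal/mol, becomes 26.7 kcal/mol in free energy: the correction amounts to -0.8 kcal/mol. In the 135 steps counted for this class the median correction is -1.6 kcal/mol, four in five from -3.1 kcal/mol to -0.2 kcal/mol; this step's correction lies inside that range. The rule to carry over: electronic barrier less 1.6 kcal/mol gives the barrier in free energy, within 1.5 kcal/mol for at least four in five counted steps. Applied here the rule yields 25.9 kcal/mol, the calculation 26.7 kcal/mol; that leaves 0.8 kcal/mol, which is inside the margin.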